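What sits on the reacting atoms as drawn? In the reaction `C/[N:9]=[C:6](\C)[C:2](N)=[C:8](C)C>>C[N:9]1[C:8](C)(C)[C:2](N)=[C:6]1C`, N9 carries a methyl group, C6 a methyl group, C2 an amino group and C8 two methyl groups.

What is called its class here: steps of two public data sets, computed anew, whose bonds form, break and change in order between the same elements and in the same pattern as this one's.

What kind of molecule is the reactant? The structure `C/[N:9]=[C:6](\C)[C:2](N)=[C:8](C)C` is an open chain with an imine unit and an enamine unit joined by a single bond. The imine unit is the double bond between N9 and C6. The enamine unit is the double bond between C2 and C8, with the amino group on C2. The four atoms N9, C6, C2 and C8 run in that order along the chain, and N9 and C8, its two ends, share no bond.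

Which bonds change? One bond forms and none breaks. C8-N9 forms as a new single bond. C2-C8 drops to a single bond, and C6-N9 drops to a single bond as well. C2-C6 rises to a double bond. The amino group and all the methyl groups stay on the atoms that carry them, and no hydrogen changes its place. No atom enters or leaves, so the product is an isomer of the reactant, and both structures are neutral.

What shape do the reacting atoms take on the way? At the saddle point, N9, C6, C2 and C8 form a ring of four atoms.

What is new in the product? The structure `C[C:6]1=[C:2](N)[C:8](C)(C)[N:9]1C` holds a ring of four atoms, closed by the new C8-N9 bond. N9 now bears C6, C8 and its methyl group, all through single bonds. C8 is now a saturated ring carbon with its two methyl groups. The double bond of the ring joins C2, with its amino group, to C6, with its methyl group.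

Electronic energies in the gas phase, barriers from the minimum at the reactant end of the path; both levels on geometries from B3LYP-D3(BJ)/def2-SVP. 40.0 kcal/mol at B3LYP/def2-SVP, 39.5 kcal/mol at B3LYP-D3(BJ)/def2-SVP: this step's barrier moves by -0.5 kcal/mol between the two. Of its class 261 steps are computed alike: for them that move has a median of -0.1 kcal/mol, and eight of ten lie between -0.7 kcal/mol and +0.4 kcal/mol: this step lies inside that span. Between B3LYP/def2-SVP and B3LYP-D3(BJ)/def2-SVP the class's median move is small, -0.1 kcal/mol: on a next step of this class computed alike it is the allowance that counts: 0.6 kcal/mol around the barrier at B3LYP/def2-SVP with the median added, as in eight of ten or more of these steps. This step's own sum, 39.9 kcal/mol, misses its barrier at B3LYP-D3(BJ)/def2-SVP by 0.4 kcal/mol: within the allowance; taken as it is, the barrier at B3LYP/def2-SVP misses that at B3LYP-D3(BJ)/def2-SVP by 0.5 kcal/mol; this step is itself among the 261 steps counted.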